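What does the barrier of this step come to in two kinds of calculation, and what should I allow for on a next step of its class?

Start from the drawing, `C#[C:7][O:3]C/[C:9](C)=[CH:6]/O>>C#[C:7][CH:6](O)[C:9]1(C)C[O:3]1`: on C6 sit a hydroxyl group and a hydrogen, on C9 a methyl group and a methylene group, and on O3 that same methylene group and the ethynyl group, whose inner carbon is C7.

A carbon-carbon bond forms, a carbon-oxygen bond forms, a carbon-oxygen bond breaks and a carbon-carbon double bond becomes a single bond: this step and the other members of its class, steps that start from one molecule, taken from a public data set and computed anew, share this pattern of bonds.

Membership goes by the changing bonds and by which of them share an atom, not by what else the molecule bears; the largest member has 10 non-hydrogen atoms.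

The reactant is an open chain, an enol at its C6 end and an alkynyl ether at its O3 end, with a triple bond from C7 to a terminal carbon that bears one hydrogen. In the step the ethynyl group leaves O3 for C6: O3-C7 breaks and C6-C7 forms. At the other end of the old double bond, C9-O3 forms, and C9-C6 drops to a single bond. The product is an epoxide, with a new ring of three atoms: O3, C9 and the methylene carbon. C9 now bears the methyl group and C6 outside that ring, and C6 now bears the hydroxyl group, a hydrogen and the ethynyl group through C7.

Geometries from B3LYP-D3(BJ)/def2-SVP; on them electronic energies in the gas phase, barriers from the minimum at the reactant end of the path.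

At M06-2X/def2-TZVP this step's barrier is 75.1 kcal/mol, at ωB97M-V/def2-TZVP 68.8 kcal/mol: a move by -6.3 kcal/mol.

The class's own record, 125 steps computed alike: a median move of -2.7 kcal/mol, eight of ten from -3.8 kcal/mol to -1.8 kcal/mol: this step lies under the lower end of that span.

An estimate for a next step of the class computed alike: its barrier at M06-2X/def2-TZVP and the class's median on top, 1.1 kcal/mol either way, for the barrier at ωB97M-V/def2-TZVP; eight of ten or more of the counted steps bear that out.

This step's own barriers, 75.1 kcal/mol at M06-2X/def2-TZVP and 68.8 kcal/mol at ωB97M-V/def2-TZVP, differ by 6.3 kcal/mol; with the median added the sum reads 72.4 kcal/mol and misses by 3.6 kcal/mol: outside the allowance.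

This step belongs to the 125 steps counted.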